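A: Here is the step as drawn: `c1ccccc1-c1c([c:3]c(nn1)OC[CH:6]=[CH2:2])-c1ccc(cc1)Cl>>c1cccc(c1)-c1c([c:3]2c(nn1)OC[CH:6][CH2:2]2)-c1ccc(Cl)cc1`. One bond has to be made, C2-C3, and C2-C6 becomes single. No bond breaks as drawn.

B: What sits on those atoms?

A: C3 is the ring carbon with no hydrogen, in the ring with two adjacent nitrogens. One neighbour carries the allyloxy oxygen, the other the chlorophenyl group. C2 is the terminal methylene of the allyl group, and C6 is its inner carbon.

B: What class of step is this?

A: In kind, the step is an attack of an aryl radical on an allyl group that closes a six-membered ring.

B: The drawn product has C3 bonded to C2, and its open valence sits on C6. How long is the forming bond at the transition state, and how far has C2-C6 stretched?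

A: The reactant has C2-C6 measuring 1.32 Å at the reactant end of the path. The transition state shows a C2-C3 length of 2.30 Å at the transition state and a C2-C6 distance of 1.35 Å at the transition state.

B: And on the product side?

A: There the computation yields C2-C3 at 1.51 Å at the end of the path and a C2-C6 distance of 1.48 Å in the path's last minimum.

B: How high does the barrier lie?

A: For the energies, barriers start from the minimum on the reactant side, in gas-phase electronic energy. OrbMol v2 (a neural network potential) supplied the geometries and energies. This step has a barrier that comes to 6.0 kcal/mol. A single initial conformer underlies the barrier.

B: Where does the step finish?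

A: The ring closure comes with a -37.1 kcal/mol reaction energy from start to end of the path. The potential was built to copy ωB97M-V in def2-TZVPD.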